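Notes to self on one step: `CC(C)/[CH:8]=[S+:4]/[O-:5].C1CC1[C:9]#[CH:7]>>CC(C)[C@H:8]1[S:4][O:5][CH:7]=[C:9]1C1CC1`. On first seeing the structures, the forecaster pictured the chain C8, S4, O5 as a three-atom dipole. It reasoned that the carbon end C8 would be the strongest nucleophilic site and that the oxygen end would be only weakly nucleophilic.

As drawn, from left to right, this step is a 1,3-dipolar cycloaddition of a sulfine (a thiocarbonyl oxide) to an alkyne. Partner A is `CC(C)/[CH:8]=[S+:4]/[O-:5]`, which bears S4, O5 and C8, and partner B is `[CH:7]#[C:9]C1CC1`, which bears C7 and C9. As drawn, C8 carries the isopropyl group and a hydrogen and is double-bonded to S4, which carries O5. S4 bears the positive formal charge and O5 the negative one. C9 carries the cyclopropyl group, and C7 is the terminal alkyne carbon. Two bonds form, C8-C9 and O5-C7, and the product is a ring of five atoms: C8, S4, O5, C7 and C9. C8-S4 drops to a single bond, and C9-C7 drops from a triple to a double bond.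

The forecaster judged the alkyne to be unactivated, with a cyclopropyl group that should mildly favour positive character on C9 over C7. It expected C8 reaching toward C9 to be the main interaction. It expected C8-C9 to be the tighter contact at the transition state, and it reasoned that O5-C7 would trail, since the electronegative oxygen should close only once the carbon-carbon contact had developed. The forecaster reasoned that electrons would flow from the sulfine into the alkyne, and it expected the poor acceptor orbital of the alkyne to weigh on the barrier. It also expected the loss of translational and rotational freedom on the way from the weakly bound complex to a cyclic transition state to add an entropic penalty to the free energy. The forecaster concluded that with the alkyne only mildly bent the transition state should be central.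

Now the calculation. Its saddle point has a single imaginary frequency of 453i cm-1. Of the stretching of the two forming bonds in the imaginary mode, C8-C9 makes up 50%. Take the carbon-carbon contact: the optimised structure has a C8-C9 distance of 2.26 Å at the transition state. The forecast of 2.20 Å for C8-C9 came out 0.06 Å too short, which counts as a hit. At the oxygen end the same structure shows an O5-C7 distance of 2.10 Å. The forecast of 2.50 Å for O5-C7 came out 0.40 Å too long. The finished ring has a C8-C9 distance of 1.52 Å at the product end of the path and an O5-C7 distance of 1.35 Å.

Next, how far the bonding has come at the saddle point; the bond orders are of Wiberg's kind, in the IAO basis and the charges are IAO charges, at B3LYP-D3(BJ)/def2-SVP. The bond order of C8-C9 at the transition state, 0.33, and that of O5-C7, 0.33, are about the same. Among the bonds already present, the structure has a bond order of 1.34 for C8-S4 at the transition state, a bond order of 2.45 for C9-C7 and a bond order of 1.14 for S4-O5. C8-C9 has made 33% of its change in bond order, and O5-C7 has made 29% of its change in bond order. C8-C9 and O5-C7 are about equally far along at the transition state. Along the path C8-C9 and O5-C7 change together, and along the path the bonds change in one stage. On average the two forming bonds stand at 31% of their change in bond order at the transition state. The blind forecast that the transition state would be central does not hold: this is an early transition state.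

Energies now, with one convention for the rest of these notes: unless something else is named, an energy here is a free energy (low modes after Grimme, 1 atm) at ωB97M-V/def2-TZVP on geometries from B3LYP-D3(BJ)/def2-SVP in the gas phase, and a barrier is counted from the complex of the two partners. The price of reshaping the two molecules comes next: the electronic distortion energy of partner B at B3LYP-D3(BJ)/def2-SVP in the gas phase, 10.7 kcal/mol, is smaller than that of partner A, 12.6 kcal/mol. Set against that cost, the calculation has an electronic interaction energy of -10.5 kcal/mol between the two distorted partners at the transition state at B3LYP-D3(BJ)/def2-SVP in the gas phase. On the orbital side, the gap from the HOMO of partner A to the LUMO of partner B at B3LYP-D3(BJ)/def2-SVP, 7.5 eV, is larger than the gap from the HOMO of partner B to the LUMO of partner A at B3LYP-D3(BJ)/def2-SVP, 4.9 eV. As for charge, partner A has taken up 0.03 e of charge at the transition state, and partner B has given up 0.03 e of charge at the transition state.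

For the whole step the calculation has a reaction energy in free energy (low modes after Grimme, 1 atm) between the minima at the two ends of the path at ωB97M-V/def2-TZVP//B3LYP-D3(BJ)/def2-SVP in the gas phase that comes to -41.6 kcal/mol. For the climb, one figure to note is a 12.7 kcal/mol barrier in electronic energy above the separated molecules at B3LYP-D3(BJ)/def2-SVP in the gas phase. The free-energy figure is a 29.6 kcal/mol barrier in free energy (low modes after Grimme, 1 atm) above the complex of the two partners at ωB97M-V/def2-TZVP//B3LYP-D3(BJ)/def2-SVP in the gas phase. The blind forecast of 27.0 kcal/mol for the barrier in free energy (low modes after Grimme, 1 atm) above the complex of the two partners at ωB97M-V/def2-TZVP//B3LYP-D3(BJ)/def2-SVP in the gas phase came out 2.6 kcal/mol too low.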